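Begin at the reactant end of the path, before any bond has started to change. The step as drawn is `C[C@@H:1]1[CH:7]=[C:5](F)[CH2:2][C:4](=O)[O:6]1>>C/[CH:1]=[CH:7]\[C:5](F)=[CH2:2].O=[C:4]=[O:6]`. The step drawn here, read from left to right, is a retro-hetero-Diels-Alder loss of carbon dioxide from a 3,6-dihydro-2-pyranone to a diene.

What do you have in front of you at that end? One molecule, `C[C@@H:1]1[CH:7]=[C:5](F)[CH2:2][C:4](=O)[O:6]1`, built on a ring of six atoms. Walk round it with me. C1 carries a methyl group and one hydrogen, and it is a stereocentre. C1 is joined to the ring oxygen O6 and to C7. C7 carries one hydrogen and is double-bonded to C5. C5 carries the fluorine atom and is joined to C2, a methylene carbon. C2 is joined to C4, the carbonyl carbon, and C4 closes the ring through O6. Every atom of the ring carries a label, so the whole ring takes part in this change.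

What sits on those atoms beyond the ring itself? You find the methyl group on C1, the fluorine atom on C5 and the carbonyl oxygen on C4. C2 and C7 carry hydrogens alone.

Which bonds have to go? There are two: C2-C4 breaks and C1-O6 breaks. These two flank the link between C4 and O6, so that unit leaves the ring intact, as C4 with both its oxygens. What happens to the remaining ring bonds? O6-C4 rises to a double bond. In the carbon chain that stays behind, C2-C5 rises to a double bond, C7-C1 rises to a double bond, and C5-C7 drops to a single bond.

Now look at the far end of the path. There you have two molecules. One is the diene `[CH2:2]=[C:5](F)/[CH:7]=[CH:1]\C`, a chain that runs from the methylene carbon C2 through C5, with its fluorine atom, and C7 to C1, with its methyl group. It is drawn cis across C7-C1. The other is carbon dioxide, `O=[C:4]=[O:6]`, with C4 at its centre and O6 as one of its oxygens.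

So you have two bonds to break, four bonds that change in order, and one path between the two ends. Where on that path does the saddle point stand?

At B3LYP-D3(BJ)/def2-SVP in the gas phase: electronic energies, counted from the minimum at the reactant end of the path; a bond's progress is the share made of its change in Wiberg bond order between the path's two ends. This step's barrier is 39.5 kcal/mol and its reaction energy -0.1 kcal/mol. At the saddle point C2-C4 measures 1.76 Å (bond order 0.63) and C1-O6 measures 2.24 Å (bond order 0.23). The 409 steps of its class, computed alike, have a median of 53% for how far the two breaking bonds have come at the saddle point, and eight of ten lie between 50% and 56%; here it is 54% on the mean: this step lies inside that span. Of these steps the half with a reaction energy of -0.4 kcal/mol or under has its saddle points at a median of 53%, the other half at 54%: within a point of each other: in this class the two halves do not part; this step is of the half with the higher reaction energies. Three classes, computed alike and ordered by their median reaction energies, each with that median and, behind it, the median of how far the bonds have come at its saddle points: 46 steps of the kind a 1,3-dipolar cycloaddition of a nitrile ylide to an alkyne: -91.5 kcal/mol, 16%; 37 steps of the kind a transfer of two hydrogens from formic acid to an imine, drawn as one step: -17.3 kcal/mol, 50%; this step's own class, 409 steps: -0.4 kcal/mol, 53%. Of every 100 steps of this step's class 0 have the bond in C2-C4's place further along at the saddle point, 100 the one in C1-O6's place, and in 0 the two are level or no call can be made; in this step C1-O6 is the further along. In this step's class the bonds have come within 3 points of the class's median in eight of ten or more of the steps: so much to allow for on a next step of the class.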